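The forecaster thought first of the alkyne, which it judged not strongly activated. The reaction, with labels on the reacting atoms, is `C(C(OC[C@@H]1[C@@H](OC(=O)C(C)C)[C@]([C:6]#[CH:8])([C@@H](O1)n1c2c(c(N)ncn2)c(c1)C(N)=O)O)=O)(C)C.C1CCCC([N:3]=[N+:5]=[N-:1])C1>>c12c(n([C@@H]3O[C@@H]([C@H]([C@]3(O)[c:6]3[n:1][n:5][n:3](C4CCCCC4)[cH:8]3)OC(C(C)C)=O)COC(=O)C(C)C)cc1C(=O)N)ncnc2N`. Read left to right, the step is a cycloaddition of an azide to a terminal alkyne that gives the 1,4-triazole. The forecaster saw the drawings, the bonds that change, the method and what was asked, but no number.

The terminal carbon C8 carries the alkyne hydrogen, and C6 is bonded to the ring carbon that bears a hydroxyl group. The cyclohexyl ring sits on N3, and N1 is the terminal nitrogen of the azide, with N5 between them. The bonds that form are C8-N3 and C6-N1.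

The forecaster argued that the hydroxyl group and the ester-bearing sugar ring should lower the acceptor orbital of the alkyne a little. It reasoned that the barrier should stay close to that of a simple alkyl azide with a simple alkyne, since nothing was conjugated with the triple bond. The forecaster expected the main cost to lie in bending azide and alkyne away from linearity, and it judged that cost large and hard to offset. It assumed that dispersion contacts and weak contacts between the large substrate and the cyclohexyl azide at the transition state would bring the estimate down slightly. It expected the surroundings of C6 to push the other way.

The forecaster expected only a mild difference between the two forming bonds. It reasoned that N1 should stay somewhat farther from C6, which it judged fully substituted and hindered by the neighbouring sugar ring and ester. It expected the unhindered terminal carbon C8 to approach N3 more closely, even with the cyclohexyl group on N3.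

OrbMol v2 (a neural network potential) provided both energies and geometries. The potential approximates ωB97M-V/def2-TZVPD. A small network trained on like steps at the potential's target DFT level corrected both geometries and energies. For the energies, values are gas-phase electronic energy, measured from the separate molecules. The climb from the reactants shows a barrier of 13.0 kcal/mol. The blind guess of 19.0 kcal/mol for the barrier ended up 6.0 kcal/mol too high. The step as a whole comes out with a reaction energy of -84.2 kcal/mol between the separate, relaxed molecules of both sides. The path began from a single starting conformer.

GFN2-xTB provided both the charges and the Wiberg bond orders. Of the bonds that form, the calculation gives C8-N3 with a bond order of 0.27 at the saddle point beside C6-N1 with a bond order of 0.25. The bonds of the alkyne and the azide stand at C8-C6 with a bond order of 2.58, N3-N5 with a bond order of 1.52 and N5-N1 with a bond order of 2.05. The new bonds of the triazole come to a C8-N3 distance of 1.35 Å in the path's last minimum and a C6-N1 distance of 1.36 Å in the path's last minimum.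

The optimised saddle point has a C8-N3 length of 2.11 Å at the transition state. The forecast of 2.13 Å for C8-N3 was 0.02 Å too long. The bond to C6 appears with C6-N1 measuring 2.20 Å in the transition state. The forecast of 2.20 Å for C6-N1 came out right to the printed digit.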